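I start with the bonds in `C1(CCCCC1)c1ccc(NCc2ccc(C(F)(F)F)[c:3]c2OC[CH:5]=[CH2:2])cc1>>FC(F)(c1[c:3]2[C@H:5]([CH2:2])COc2c(CNc2ccc(cc2)C2CCCCC2)cc1)F`. C5-C3 forms. C2-C5 falls to a single bond. I see nothing drawn as breaking. The step is a closure of a five-membered ring by an aryl radical at an allyl group. Now the neighbours. C3 carries the unpaired electron in the reactant. It is a benzene ring carbon between two substituted carbons: one holds the trifluoromethyl group, the other holds the ether oxygen. That oxygen is joined through one methylene to C5, and C2 is the terminal methylene of the alkene. The next ring carbon beyond the oxygen bears a methylene linked to the nitrogen, and that nitrogen carries an aryl ring with a cyclohexyl group. In the product, C2 carries the unpaired electron and stands outside the new ring. So I ask. How far apart are C5 and C3 at the transition state? How much has C2-C5 stretched there? What does the step cost, and where does it finish? I take the geometry now. The calculation places C5-C3 at 2.33 Å in the transition state, with a C2-C5 separation of 1.34 Å at the saddle point. I set the flanking structures beside that. One side has C2-C5 at 1.32 Å at the reactant end of the path. The other has a C5-C3 distance of 1.53 Å in the path's last minimum and C2-C5 at 1.49 Å at the product end of the path. Now I turn to the energies: gas-phase electronic energy is meant, measured from the starting minimum. OrbMol v2 (a neural network potential) produced both energies and geometries. How high is the climb? The computation yields a 2.8 kcal/mol barrier. Where does the step finish? I get a -34.0 kcal/mol reaction energy from one end of the path to the other. The path was followed from a single initial conformer. The potential imitates ωB97M-V in def2-TZVPD.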